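How high is the barrier of this step, and how close can someone come to it, and to its transition state, from the structures alone?

Start with what the forecaster could see: the structures, the bonds that change, the level of theory and the medium. It could see no number of the calculation, so everything it said had to come from the drawing. Here is that drawing: `O[O-:7].C[S+:9](C)[CH2:8]C1CC1>>O[O:7][CH2:8]C1CC1.C[S:9]C`. As drawn, from left to right, this step is a bimolecular nucleophilic substitution at an onium salt by an anion. Partner A is `[O-:7]O`, which bears O7, and partner B is `C[S+:9](C)[CH2:8]C1CC1`, which bears C8 and S9.

Read the structures slowly. The negative charge of partner A sits on O7. In partner B, S9 carries the positive charge and bears two methyl groups and the methylene carbon C8. A ring of three carbon atoms hangs on that methylene group. In this step O7-C8 forms and C8-S9 breaks, and the neutral sulfur compound with its two methyl groups leaves.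

Now follow the forecaster's thoughts. The forecaster pictured O7 attacking C8 from the back side. It judged the oxygen a good nucleophile and the departing sulfur compound an excellent leaving group. The forecaster argued that the polar medium should stabilize the separated ions. It expected the small ring to block the approach to C8 only slightly. From these points the forecaster inferred one figure for the barrier. The forecaster thought that C8-S9 should be partly broken and O7-C8 partly formed at the transition state, and it guessed a length for each. It reasoned that the excellent leaving group and the strongly charged nucleophile should bring bond breaking somewhat forward and bond forming moderately forward. The forecaster concluded that the transition state would be central.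

Now let us walk through the calculation with the same questions: the bonds, the energies, then the look of the transition state. The path has a single stage. Take the bond that breaks, where the path holds a C8-S9 distance of 1.84 Å at the reactant end of the path and a C8-S9 distance of 2.24 Å at the transition state. The forecast of 2.40 Å for C8-S9 came out 0.16 Å too long. The bond that forms shows an O7-C8 distance of 1.43 Å at the product end of the path and an O7-C8 distance of 2.27 Å at the transition state. The forecast of 2.10 Å for O7-C8 came out 0.17 Å too short. The three atoms involved make an angle O7-C8-S9 of 160° at the transition state.

On to the energies. Energies are given in electronic energy at ωB97M-V/def2-TZVP//B3LYP-D3(BJ)/ma-def2-SVP (with p functions on hydrogen) in a conductor-like polarizable continuum model of acetonitrile and a barrier is counted from the separated molecules, unless something else is named; the geometries were optimised in that medium too. Across the whole step the calculation has a reaction energy that comes to -40.8 kcal/mol in electronic energy between the separate, relaxed molecules of the two sides at ωB97M-V/def2-TZVP//B3LYP-D3(BJ)/ma-def2-SVP (with p functions on hydrogen) in a conductor-like polarizable continuum model of acetonitrile. On the orbital side, the gap from the HOMO of partner B to the LUMO of partner A at B3LYP-D3(BJ)/ma-def2-SVP (with p functions on hydrogen), 9.8 eV, is larger than the gap from the HOMO of partner A to the LUMO of partner B at B3LYP-D3(BJ)/ma-def2-SVP (with p functions on hydrogen), 4.4 eV. What does reaching the saddle point cost each partner, and what comes back? The 0.3 kcal/mol of electronic energy to distort partner A, the 14.7 kcal/mol of electronic energy to distort partner B and the electronic interaction energy of -8.3 kcal/mol between them add up to the barrier of 6.7 kcal/mol in electronic energy above the separated molecules at B3LYP-D3(BJ)/ma-def2-SVP (with p functions on hydrogen) in a conductor-like polarizable continuum model of acetonitrile. This step faces a barrier that comes to 7.8 kcal/mol in electronic energy above the separated molecules at ωB97M-V/def2-TZVP//B3LYP-D3(BJ)/ma-def2-SVP (with p functions on hydrogen) in a conductor-like polarizable continuum model of acetonitrile. The blind forecast of 10.0 kcal/mol for the barrier in electronic energy above the separated molecules at ωB97M-V/def2-TZVP//B3LYP-D3(BJ)/ma-def2-SVP (with p functions on hydrogen) in a conductor-like polarizable continuum model of acetonitrile came out 2.2 kcal/mol too high.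

That leaves the look of the transition state, and for it we need charges and bond orders. Charges are IAO charges and bond orders are Wiberg bond orders in the IAO basis, at B3LYP-D3(BJ)/ma-def2-SVP (with p functions on hydrogen). Partner A has given up 0.22 e of charge at the transition state, and partner B has taken up 0.22 e of charge at the transition state. Atom by atom, the path shows O7 with a charge of -0.75 e at the reactant end of the path and O7 with a charge of -0.65 e at the transition state. Next come C8 with a charge of -0.32 e at the reactant end of the path and C8 with a charge of -0.14 e at the transition state. Then stand S9 with a charge of 0.71 e at the reactant end of the path and S9 with a charge of 0.41 e at the transition state.

How far have the two bonds come? The saddle point has a bond order of 0.25 for O7-C8 and a bond order of 0.55 for C8-S9. O7-C8 has made 27% of its change in bond order, and C8-S9 has made 42% of its change in bond order. The two forming and breaking bonds have made 34% of their change in bond order on average, with a synchronicity of 0.78 at the transition state. The blind forecast that the transition state would be central does not hold: this is an early transition state.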